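Start with what you can read off the drawing. The first partner, `C[S@:8](=O)c1ccoc1`, carries a five-membered ring with one oxygen in it. That ring is bonded to S8, and S8 also holds a methyl group and an oxygen. The second partner, `[O:5]=[C:1]([O:2][OH:9])C1CC1`, carries a three-membered carbon ring. That ring is bonded to C1, and C1 holds O5 by a double bond and O2 by a single bond. From O2 the chain runs on to O9, and O9 carries H9. Now write the step down with its labels: `C[S@:8](=O)c1ccoc1.C1CC1[C:1](=[O:5])[O:2][OH:9]>>C[S:8](=O)(c1ccoc1)=[O:9].C1CC1[C:1]([OH:5])=[O:2]`.

The step drawn here, read from left to right, is an oxidation of a sulfoxide to a sulfone by a peracid. The barrier is computed for the neutral sulfoxide and the neutral peracid in the gas phase, so it gives no rate, and this step alone does not show how a sulfoxide compares with its sulfide.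

Next, count the bonds on the drawing with me. Two bonds form, S8-O9 and H9-O5. Two bonds break, O9-H9 and O9-O2. At the carbon, C1-O5 drops to a single bond and O2-C1 rises to a double bond. Look at the right-hand side and you will see S8 holding two oxygens, one of them O9, while O5 now carries H9. You can see, then, that O9 has to leave both O2 and H9, and that H9 has to find its way to O5.

Two conventions before we walk the path. Throughout, energies are given in electronic energy at B3LYP-D3(BJ)/def2-SVP in the gas phase and a barrier is counted from the complex of the two partners, unless something else is named. The bond orders are of Wiberg's kind, in the IAO basis.

Take S8 and O9 as your guide along the path, and note that the point at 3% of the stretch of the path in which the bonds change has an electronic energy at B3LYP-D3(BJ)/def2-SVP in the gas phase of 7.0 kcal/mol above the complex of the two partners, with 2.42 Å for S8-O9 (bond order 0.08), 1.73 Å for H9-O5 (0.10), 1.00 Å for O9-H9 (0.74), 1.47 Å for O9-O2 (0.90).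

Where, on the way of O9 from O2 to S8, does the transition state lie? The transition state comes at 39% of the stretch of the path in which the bonds change. For that transfer of O9, you have a barrier that comes to 13.3 kcal/mol in electronic energy above the complex of the two partners at B3LYP-D3(BJ)/def2-SVP in the gas phase. Beside it, for the same transfer of O9, stands a barrier that comes to 22.2 kcal/mol in electronic energy above the complex of the two partners at ωB97M-V/def2-TZVP//B3LYP-D3(BJ)/def2-SVP in the gas phase.

How far have the changes around O9 come by then? Judged by how far the bond changes have come at the transition state, 24% on average (under 40% early, over 60% late), the transition state is early; the per cent of the stretch says where it lies on the way, which is another measure. Which has come further at the transition state, S8-O9 or O9-O2? At the transition state, S8-O9 is less advanced than O9-O2. And what about the two bonds of H9 there? At the transition state, H9-O5 and O9-H9 are about equally far along.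

Do S8-O9, O9-O2 and H9-O5 change together or one after the other? Along the path S8-O9 lags behind O9-O2, and along the path H9-O5 lags behind S8-O9. Now take H9 with its two bonds: along the path H9-O5 and O9-H9 change together. For the two bonds at O9, O9-O2 reaches half of its change at 41% of the stretch of the path in which the bonds change and S8-O9 reaches half of its change at 61% of that stretch. For H9, H9-O5 reaches half of its change at 87% of that stretch. Along the path the bonds change in one stage.

Now turn to H9 and its two oxygens, O9 and O5, and note that the point at 99% of the stretch of the path in which the bonds change has an electronic energy at B3LYP-D3(BJ)/def2-SVP in the gas phase of 26.8 kcal/mol below the complex of the two partners, with 1.63 Å for S8-O9 (bond order 0.98), 1.03 Å for H9-O5 (0.67), 1.58 Å for O9-H9 (0.17), 2.30 Å for O9-O2 (0.03).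

At 99% of that stretch the path is not yet at its end: the energy there lies 36.6 kcal/mol above the minimum at the product end of the path. For the step as a whole, the calculation gives a -63.4 kcal/mol reaction energy in electronic energy between the minima at the two ends of the path at B3LYP-D3(BJ)/def2-SVP in the gas phase. The def2-SVP basis is too small for the bonds of oxidised sulfur. This step's reaction energy is better taken from ωB97M-V/def2-TZVP, which on the same geometries gives -77.7 kcal/mol.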